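In `CO[C:1](=[S:2])[O:4][c:7]1ccc(-c2cccc(F)c2)cc1`, the carbon C1 carries a methoxy group, a double bond to the sulfur S2 and a single bond to the oxygen O4, and O4 links C1 to the ring carbon C7. The product is `CO[C:1]([S:2][c:7]1ccc(-c2cccc(F)c2)cc1)=[O:4]`. The step drawn here, read from left to right, is a 1,3 shift of an aryl group from oxygen to sulfur in O-aryl thiono compounds.

Neither molecule carries a formal charge. In the reactant, S2 has C1 as its sole neighbour, while O4 has two neighbours, C1 and C7. C7 belongs to a six-membered benzene ring, and the two ring carbons next to it each bear a hydrogen. At the para position, opposite C7, this ring carries a second benzene ring, which has a fluorine at a meta position with respect to the bond between the two rings. On the product side, the roles of the two chalcogen atoms are exchanged: S2 has two neighbours, C1 and C7, and O4 is bound to C1 alone. C1 is now a carbonyl carbon bearing the methoxy group and S2. C7 has an oxygen as its ring-external neighbour in the reactant and a sulfur in the product. The new bond is C7-S2, formed between two atoms that are separated by O4 and C1 in the reactant. C7-O4 breaks in the same step. O4-C1 rises to a double bond, and C1-S2 drops to a single bond.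

One set of geometries, optimised at B3LYP-D3(BJ)/def2-SVP, serves both levels; the comparison is of electronic energies in the gas phase; a reaction energy is the difference between the reactant and the product, each at its lowest located minimum. From B3LYP-D3(BJ)/def2-SVP to ωB97M-V/def2-TZVP this step's reaction energy goes from -13.1 kcal/mol to -14.9 kcal/mol, a shift of -1.8 kcal/mol. Over 253 counted steps of this class, the median shift is -1.4 kcal/mol, with eight of ten between -1.9 kcal/mol and -1.0 kcal/mol; this step is among those counted and lies inside that span. As to a further step of the class, the estimate of the reaction energy at ωB97M-V/def2-TZVP is the value at B3LYP-D3(BJ)/def2-SVP less 1.4 kcal/mol, allowing 0.5 kcal/mol, that span's farthest reach from its median; that margin is on the change of level alone. For this step the rule yields -13.1 kcal/mol less 1.4 kcal/mol, that is -14.5 kcal/mol, against -14.9 kcal/mol at ωB97M-V/def2-TZVP; the two values lie 0.4 kcal/mol apart, inside the margin; if the 1.4 kcal/mol is left out, the gap comes to 1.8 kcal/mol.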